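Notes to self on the diazo plus vinyl selenide cycloaddition. What the forecaster could see: the two drawn reactants, the drawn product, the list of bonds that change, and the level and medium. What it could see nothing of: any energy, length or bond order from the calculation. For naming, partner A is `CC[C:7](C)=[N+:9]=[N-:4]`, which bears N4, C7 and N9, and partner B is `[CH2:1]=[CH:3][Se]C`, which bears C1 and C3. The whole step is `CC[C:7](C)=[N+:9]=[N-:4].C[Se][CH:3]=[CH2:1]>>CC[C@:7]1(C)[N:9]=[N:4][C@H:3]([Se]C)[CH2:1]1`.

Reading the drawings only. C7 bears an ethyl and a methyl group and is the carbon end of the three-atom unit C7, N9, N4. C1 is the unsubstituted methylene end of the alkene, and C3 bears the methylselanyl group. C7-C1 forms and N4-C3 forms, so a ring closes. The product is a five-membered ring that keeps a double bond between the two nitrogens.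

Now the forecast, retold. The forecaster reasoned that C7 is the nucleophilic end of the dipole and that it would seek the open terminus C1. It thought that selenium donates through its lone pairs, so that the alkene would be electron-rich as well. Two electron-rich partners should match poorly, and the forecaster expected a raised barrier from that. The two alkyl groups on C7 were expected to add further cost. On the lengths, the forecaster argued that C7-C1 should be the tighter contact at the saddle point. It reasoned that selenium would stabilise developing positive or radical character at C3, so that N4-C3 should stay longer. The forecaster judged the ring closure to be strongly exothermic, so it expected a saddle point before the midpoint of the path.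

On to the calculation, geometry first. The path runs in one stage. The reacting atoms form a ring of five atoms at the saddle point. The optimised saddle point has C7-C1 at 2.20 Å at the transition state. The forecast of 2.20 Å for C7-C1 came out exactly right, which counts as a hit. The second contact comes out as N4-C3 at 2.36 Å. For that nitrogen-carbon distance, the forecast of 2.50 Å for N4-C3 came out 0.14 Å too long, which counts as a hit. For reference, the finished ring shows C7-C1 at 1.55 Å at the product end of the path and N4-C3 at 1.48 Å.

How far have the bonds come? A definition is needed here: bond orders are Wiberg bond orders in the IAO basis and charges are IAO charges, at B3LYP-D3(BJ)/def2-SVP. C7-C1 stands at 36% of its change in bond order at the transition state, and N4-C3 stands at 27% of its change in bond order. As a single figure, the two forming bonds have made 32% of their change in bond order on average. On where the saddle point sits, the blind forecast that the transition state would be early holds: the saddle point is early.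

Energies next. Convention for everything below: the level is M06-2X/def2-TZVP//B3LYP-D3(BJ)/def2-SVP in the gas phase and the energies are given in electronic energy with zero-point energy, unless something else is named; a barrier is counted from the separated molecules. The ring closure comes with a -34.2 kcal/mol reaction energy in electronic energy with zero-point energy between the separate, relaxed molecules of the two sides at M06-2X/def2-TZVP//B3LYP-D3(BJ)/def2-SVP in the gas phase. A decomposition is worth keeping in the notes: the 16.9 kcal/mol of electronic energy to distort partner A, the 7.9 kcal/mol of electronic energy to distort partner B and the electronic interaction energy of -17.7 kcal/mol between them add up to the barrier of 7.1 kcal/mol in electronic energy above the separated molecules at B3LYP-D3(BJ)/def2-SVP in the gas phase. Another functional on the same geometries yields a barrier in electronic energy with zero-point energy above the separated molecules at ωB97M-V/def2-TZVP//B3LYP-D3(BJ)/def2-SVP in the gas phase that comes to 11.8 kcal/mol. The reference value for these notes is a barrier in electronic energy with zero-point energy above the separated molecules at M06-2X/def2-TZVP//B3LYP-D3(BJ)/def2-SVP in the gas phase that comes to 13.7 kcal/mol. The blind forecast of 18.0 kcal/mol for the barrier in electronic energy with zero-point energy above the separated molecules at M06-2X/def2-TZVP//B3LYP-D3(BJ)/def2-SVP in the gas phase came out 4.3 kcal/mol too high.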